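Let us start with what the drawing shows. The diene `[CH2:1]=[CH:3][C:4](=[CH2:6])Br` carries a bromine on C4, an inner carbon of the four-carbon chain; its two ends, C1 and C6, are plain methylene groups, and C3 bears one hydrogen. The partner `[CH2:9]=[C:8](Br)C=O` has both of its groups on the same carbon: C8 holds a bromine and the aldehyde group, while C9 is an unsubstituted methylene end.

Now we join them up, written out as `Br[C:4]([CH:3]=[CH2:1])=[CH2:6].O=C[C:8](Br)=[CH2:9]>>O=C[C@@:8]1(Br)[CH2:6][C:4](Br)=[CH:3][CH2:1][CH2:9]1`. C1-C9 forms and C6-C8 forms, so a carbon ring closes. Within the diene, C1-C3 drops to a single bond and C4-C6 drops to a single bond, while C3-C4 rises to a double bond. In the partner, C9-C8 drops to a single bond. In the product `O=C[C@:8]1(Br)[CH2:9][CH2:1][CH:3]=[C:4](Br)[CH2:6]1`, C8 is a stereocentre with four different neighbours: bromine, the aldehyde carbon, C6 and C9. The second bromine stays on C4, now on the ring's double bond.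

At the saddle point the reacting atoms form a ring of six atoms, the diene is s-cis, and the approach is exo. That saddle point and the minima on both sides of it were optimised at B3LYP-D3(BJ)/def2-SVP; every other level we put on the board is a single point on those structures.

What we want to know is this: how high is the barrier, and how does the number differ when the level is changed? A word on convention before any energy: what follows is electronic energy at B3LYP-D3(BJ)/def2-SVP in the gas phase wherever nothing else is named, with each barrier counted from the separated molecules.

We take the shifts ahead of the barriers, going through the levels one by one. To begin, in electronic energy in the gas phase, the change from B3LYP-D3(BJ)/def2-SVP to PBE0-D3(BJ)/def2-SVP//B3LYP-D3(BJ)/def2-SVP lowers the barrier, counted from the separated molecules, by 1.7 kcal/mol. Next, in electronic energy in the gas phase, the change from B3LYP-D3(BJ)/def2-SVP to ωB97X-D/def2-SVP//B3LYP-D3(BJ)/def2-SVP raises the barrier, counted from the separated molecules, by 4.4 kcal/mol. Then come the two levels with the other basis set. Here in electronic energy in the gas phase, the change from B3LYP-D3(BJ)/def2-SVP to M06-2X/def2-TZVP//B3LYP-D3(BJ)/def2-SVP raises the barrier, counted from the separated molecules, by 6.9 kcal/mol. Finally, in electronic energy in the gas phase, the change from B3LYP-D3(BJ)/def2-SVP to ωB97M-V/def2-TZVP//B3LYP-D3(BJ)/def2-SVP raises the barrier, counted from the separated molecules, by 7.8 kcal/mol.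

Now the barriers themselves, in the same order. At the geometry's own level we write down a barrier of 9.7 kcal/mol in electronic energy above the separated molecules at B3LYP-D3(BJ)/def2-SVP in the gas phase. Beside it goes a barrier of 8.0 kcal/mol in electronic energy above the separated molecules at PBE0-D3(BJ)/def2-SVP//B3LYP-D3(BJ)/def2-SVP in the gas phase. The third entry is a barrier of 14.2 kcal/mol in electronic energy above the separated molecules at ωB97X-D/def2-SVP//B3LYP-D3(BJ)/def2-SVP in the gas phase. The fourth is a barrier of 16.6 kcal/mol in electronic energy above the separated molecules at M06-2X/def2-TZVP//B3LYP-D3(BJ)/def2-SVP in the gas phase. The row on the board closes with a barrier of 17.5 kcal/mol in electronic energy above the separated molecules at ωB97M-V/def2-TZVP//B3LYP-D3(BJ)/def2-SVP in the gas phase.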